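`CO[B:9](OC)[CH2:2][C:3]#[C:4]C.C[CH:5]=[O:1]>>CO[B:9](OC)[O:1][C@H:5](C)[C:4](C)=[C:3]=[CH2:2]`

`CO[B:9](OC)[CH2:2][C:3]#[C:4]C(F)(F)F.C[CH:5]=[O:1]>>CO[B:9](OC)[O:1][C@@H:5](C)[C:4](C(F)(F)F)=[C:3]=[CH2:2]`

The pair shown is made of two reactions of a single class: each time, from left to right as drawn, a propargylboration of an aldehyde, in which the far end of the triple bond takes the carbonyl carbon over a ring of six.

The same aldehyde stands on the left-hand side of the methyl member and of the trifluoromethyl member, its carbonyl carbon C5 double-bonded to O1 and carrying a methyl group and a hydrogen. The second molecule in both is a boron compound: B9 bears two methoxy groups and the methylene carbon C2, and C2 is joined to C3, which is triple-bonded to C4. The left-hand side of each member is thus two separate molecules; the right-hand side of each is a single molecule.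

Two bonds are present on the right-hand side that the left-hand side lacks, C4-C5 and B9-O1, and one is gone, C2-B9. C3-C2 rises to a double bond, O1-C5 drops to a single bond, and C4-C3 is a double bond in place of the triple bond, which gives C4, C3 and C2 two adjacent double bonds.

The one group that is changed stands on C4: a methyl group in the methyl member, a trifluoromethyl group in the trifluoromethyl member. It therefore sits directly on an atom whose bonds change, on both sides. On the left-hand side, C4 carries it at the end of the triple bond; on the right-hand side, C4 carries it next to C5.

The four numbers rest on the structures optimised at B3LYP-D3(BJ)/def2-SVP, on which the harmonic frequencies are computed at the same level; reaction energies are ranked with their signs, the more negative being the lower, and not ranked at 1.0 kcal/mol or less apart; one definition serves both members: right-hand side less left-hand side, taken between the separate, relaxed molecules of the two sides; neither the level nor the medium changes: each number is a reaction energy at B3LYP-D3(BJ)/def2-SVP in the gas phase; each free energy is that of ideal gases at 1 atm and 298.15 K; where two molecules become one, the free motion of two is traded for vibration in one, and the entropy so lost puts the reaction energy in free energy above the electronic one.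

Taken in electronic energy, the reaction energy is -44.5 kcal/mol in the methyl member's case and -50.3 kcal/mol in the trifluoromethyl member's; the trifluoromethyl member's reaction energy is the lower of the two, by 5.8 kcal/mol.

In free energy the methyl member shows a reaction energy of -28.1 kcal/mol, the trifluoromethyl member one of -33.6 kcal/mol; the trifluoromethyl member's reaction energy is the lower of the two, by 5.5 kcal/mol.

Run the trifluoromethyl member's reaction forwards and the methyl member's backwards, on paper: the energy of that exchange is the trifluoromethyl member's reaction energy less the methyl member's.

The shifts from electronic energy to free energy are +16.4 kcal/mol (the methyl member) and +16.7 kcal/mol (the trifluoromethyl member); that takes the difference from -5.8 kcal/mol to -5.5 kcal/mol: a change of 0.3 kcal/mol.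

For 37 counted pairs from 41 reactions of the class, one reaction energy shifts by 16.4 kcal/mol and a pair's difference by 1.0 kcal/mol (median sizes); in eight pairs out of ten the difference changes by 1.3 kcal/mol at most; of 26 pairs with a lower member in electronic energy, that member is still the lower in free energy in 23, the other one in none, and the call is too close in 3; this pair is one of the pairs counted for the class.

Given a further pair from this class, the difference in free energy can be put equal to the one in electronic energy, a rule that is off by 1.3 kcal/mol or less eight times out of ten; the lower member stays the lower in 23 of 26 pairs that can be ranked; for a single reaction energy the median shift is 16.4 kcal/mol: at least twice a difference's 1.0 kcal/mol; agreement between the two settings is counted; the accuracy of the harmonic treatment is a separate matter.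

The rule, applied to this pair, misses by 0.3 kcal/mol, within the 1.3 kcal/mol allowed; and the trifluoromethyl member keeps the lower reaction energy from electronic energy to free energy.

How often such an estimate holds was counted on some computed cases of the class; for further cases it may hold less often.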